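In `CC(=O)/[CH:9]=[CH:8]/[CH2:1][SiH:7](C)C>>CC(=O)[C@@H:9]([CH:8]=[CH2:1])[SiH:7](C)C`, Si7-C9 forms and Si7-C1 breaks. The step drawn here, read from left to right, is a 1,3-silyl shift of an allylsilane.

The reactant, `CC(=O)/[CH:9]=[CH:8]/[CH2:1][SiH:7](C)C`, is a methyl ketone with a five-carbon chain, and silicon is attached to the far end of that chain. The carbonyl carbon is joined to C9, and C9 is joined by a double bond to C8. That double bond is drawn with the carbonyl carbon and C1 trans across it. C9 and C8 each bear one hydrogen. C1 is a methylene carbon, bonded to C8 on one side and to Si7 on the other. Si7 bears one hydrogen and two methyl groups, and all three remain on silicon through the step. The acetyl group likewise remains on C9, and none of its bonds appears among those that change.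

The three carbons C1, C8 and C9 form the unit across which silicon is exchanged: Si7 starts on one end of it and finishes on the other. As Si7-C1 breaks and Si7-C9 forms, C8-C9 drops to a single bond and C1-C8 rises to a double bond. No hydrogen changes its atom.

The product, `[CH2:1]=[CH:8][C@H:9](C(C)=O)[SiH:7](C)C`, has a vinyl group made of C8 and C1, with C1 as its methylene end. C9 now bears a hydrogen, the acetyl group, the vinyl group and the dimethylsilyl group: four different substituents, which make it a stereocentre, drawn with one configuration.

On geometries from B3LYP-D3(BJ)/def2-SVP throughout: electronic energies in the gas phase, with barriers from the reactant at its lowest located minimum. At B3LYP-D3(BJ)/def2-SVP this step's barrier is 42.9 kcal/mol, at ωB97M-V/def2-TZVP 42.3 kcal/mol: a move by -0.6 kcal/mol. For that change the class's median is -1.7 kcal/mol over 34 steps computed alike; eight of ten lie between -2.7 kcal/mol and -0.1 kcal/mol; this step lies inside that span. A next step of this class computed alike: its barrier at B3LYP-D3(BJ)/def2-SVP plus the class's median, give or take 1.6 kcal/mol, is what to expect at ωB97M-V/def2-TZVP: it held in eight of ten or more of these steps. For this step too the sum came within the allowance: 41.2 kcal/mol, 1.1 kcal/mol from its barrier at ωB97M-V/def2-TZVP.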